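The bonds at issue in `N#C[C:6]1(C#N)[CH2:7][N:8]1c1ccc(-c2ccncc2)cc1>>N#C[C-:6](C#N)[N+:8](c1ccc(-c2ccncc2)cc1)=[CH2:7]` are C6-C7 and N8-C7, and no bond has to be made between atoms that start apart. The starting molecule is an aziridine, a three-membered ring of one nitrogen and two carbons. C6 is the ring carbon with two cyano groups on it and no hydrogen; its four bonds go to C7, to N8 and to the two cyano carbons. C7 is the ring's methylene carbon, with two hydrogens and no other group. N8 is the ring nitrogen, with three single bonds: to C6, to C7 and to a phenyl ring. At the para position of that phenyl ring sits a pyridine ring, joined through the carbon opposite the pyridine nitrogen. The whole molecule carries no charge. In the reaction C6-C7 breaks and the three-membered ring opens to a chain. N8-C7 rises to a double bond in the same step, with C7 now a methylene end. N8 now bears a formal positive charge and C6 a formal negative charge, on neighbouring atoms.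

Of this reaction's class 49 reactions are computed by us and summarised on a card (the numbers of one class's reactions, counted together); each is, as drawn, a ring opening of an aziridine to an azomethine ylide; without exception they start from an aziridine-2,2-dicarbonitrile with an aryl or hetaryl group on nitrogen. Electronic energies throughout, at ωB97M-V/def2-TZVP//B3LYP-D3(BJ)/def2-SVP in the gas phase; barriers are measured from the minimum at the reactant end of the path. Half of the card's barriers lie under 32.6 kcal/mol, half over it; the middle eight tenths reach from 32.1 kcal/mol to 33.5 kcal/mol. As an estimate for a member left out, the median of the others has a mean absolute error of 0.6 kcal/mol; for 98% of the members it lies within two kcal/mol. Made without this reaction, the estimate is 32.6 kcal/mol. The barrier that the calculation finds for this reaction is 32.7 kcal/mol. The range of eight in ten of the card's barriers has this one inside it. 0.1 kcal/mol too low: so the estimate came out, a miss smaller than the card's mean error of 0.6 kcal/mol. At the saddle point, C6-C7 spans 2.00 Å to 2.02 Å over the card's middle eight tenths, is estimated at 2.01 Å and calculated at 2.01 Å.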